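What does it take to open the ring in `O=C[C:3]1=[CH:4][CH:9]=[CH:7][CH2:1][S:8]1>>O=C[C:3](/[CH:4]=[CH:9]\[CH:7]=[CH2:1])=[S:8]`, and what does its transition state look like?

The forecaster thought of a ring that would simply unzip in one smooth motion. As drawn, from left to right, this step is a six-electron ring opening of a 2H-thiopyran, in which the bond from sulfur to the saturated ring carbon breaks, to an open-chain thiocarbonyl compound with a cis middle double bond.

Let us read the drawing together. The ring of the reactant holds six atoms, one of them sulfur. The formyl group stands on C3, and C1 is the methylene of the ring. S8-C1 breaks, and S8 stays bonded to C3 alone. S8-C3 rises to a double bond and C4-C3 drops to a single bond. C9-C4 rises to a double bond and C7-C9 drops to a single bond. C1-C7 rises to a double bond, which gives the chain its terminal methylene.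

What would such a change cost? The forecaster reasoned that a carbon-sulfur double bond would be a poor replacement for the carbon-sulfur single bond it gives up. The open form should then lie distinctly above the ring in energy. The forecaster thought that the formyl group on C3 would conjugate with the new thiocarbonyl group and make the breaking bond somewhat more willing to let go. The forecaster judged that this energy balance would govern the barrier. The forecaster concluded that the saddle point would be late, that the barrier would carry the cost of an uphill step, and that S8-C1 would be stretched beyond a normal single bond there.

Now we can turn to the calculation. Here the level is ωB97M-V/def2-TZVP//B3LYP-D3(BJ)/def2-SVP in the gas phase, energies are told in free energy (low modes after Grimme, 1 M) and a barrier is measured from the reactant at its lowest located minimum, save where something else is named. The path has a single stage. The passage from ring to open chain comes with a reaction energy of 20.4 kcal/mol at ωB97M-V/def2-TZVP//B3LYP-D3(BJ)/def2-SVP in the gas phase, in free energy (low modes after Grimme, 1 M), between the reactant and the product, each at its lowest located minimum. For the climb to the saddle point, the calculation gives a barrier of 31.8 kcal/mol at ωB97M-V/def2-TZVP//B3LYP-D3(BJ)/def2-SVP in the gas phase, in free energy (low modes after Grimme, 1 M), above the reactant at its lowest located minimum. The blind forecast of 27.0 kcal/mol for the barrier in free energy (low modes after Grimme, 1 M) above the reactant at its lowest located minimum at ωB97M-V/def2-TZVP//B3LYP-D3(BJ)/def2-SVP in the gas phase proved 4.8 kcal/mol too low.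

The next question is the length of the breaking bond. The optimised structures have S8-C1 measuring 1.83 Å at the reactant end of the path, then S8-C1 measuring 2.60 Å at the transition state. The forecast of 2.35 Å for S8-C1 proved 0.25 Å too short.

A length tells us only part of the story, so we also need a measure of the bonding itself. By bond order is meant the Wiberg bond order in the IAO basis, by charge the IAO charge, at B3LYP-D3(BJ)/def2-SVP. Begin with the two atoms of the breaking bond. The sulfur end has 0.17 e on S8 at the reactant end of the path and -0.02 e on S8 at the transition state. The carbon end has -0.32 e on C1 at the reactant end of the path and -0.21 e on C1 at the transition state.

Now the bonds themselves. The breaking bond stands at an S8-C1 bond order of 0.32, and S8-C1 has covered 75% of the way to its product bond order. Three other bonds stand at an S8-C3 bond order of 1.50, a C1-C7 bond order of 1.56 and a C9-C4 bond order of 1.48. The remaining two stand at a C7-C9 bond order of 1.33 and a C4-C3 bond order of 1.32. As for the place of the saddle point on the path, the blind forecast that the transition state would be late holds: the saddle point is late.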